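We begin with the groups in plain view in `COC(=O)[N-:6][N+:4](C)=[CH2:9].CO[C:2](C)=[CH2:8]>>COC(=O)[N:6]1[N:4](C)[CH2:9][CH2:8][C@@:2]1(C)OC`. N6 carries a negative charge and the methoxycarbonyl group. Its neighbour N4 carries a positive charge and a methyl group, and it is double-bonded to the methylene end C9. On the other molecule, C2 bears a methyl group and a methoxy group, and C8 is a methylene end. Two bonds form, C9-C8 and N6-C2, while C9-N4 and C8-C2 each drop to a single bond. The product holds a five-membered ring. As drawn, from left to right, this step is a 1,3-dipolar cycloaddition of an azomethine imine to an alkene. The saddle point of this step has the endo shape. Endo and exo go by the alkene's methyl group here, and not by its ether group.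

How high is the barrier of this step? Which kind of energy do we mean when we quote it, and from which zero do we count it? Let us fix a convention on the board: energies are given in electronic energy at ωB97M-V/def2-TZVP//B3LYP-D3(BJ)/def2-SVP in the gas phase and a barrier is counted from the separated molecules, unless something else is named. Under that convention the calculation gives a 6.6 kcal/mol barrier at ωB97M-V/def2-TZVP//B3LYP-D3(BJ)/def2-SVP in the gas phase, in electronic energy, above the separated molecules.

Now we walk through the kinds of energy, one line at a time. Zero-point energy is the vibrational energy that a molecule keeps even in its lowest vibrational state. Adding it, we write a 7.9 kcal/mol barrier at ωB97M-V/def2-TZVP//B3LYP-D3(BJ)/def2-SVP in the gas phase, in electronic energy with zero-point energy, above the separated molecules. The enthalpy line carries a 7.4 kcal/mol barrier at ωB97M-V/def2-TZVP//B3LYP-D3(BJ)/def2-SVP in the gas phase, in enthalpy, above the separated molecules. For free energy, we put down a 21.3 kcal/mol barrier at ωB97M-V/def2-TZVP//B3LYP-D3(BJ)/def2-SVP in the gas phase, in free energy (harmonic, 1 atm), above the separated molecules. What happens when the low modes get the Grimme treatment? We find a 21.6 kcal/mol barrier at ωB97M-V/def2-TZVP//B3LYP-D3(BJ)/def2-SVP in the gas phase, in free energy (low modes after Grimme, 1 atm), above the separated molecules. And the standard state? The calculation assigns a 19.4 kcal/mol barrier at ωB97M-V/def2-TZVP//B3LYP-D3(BJ)/def2-SVP in the gas phase, in free energy (harmonic, 1 M), above the separated molecules. With the Grimme treatment, the entry is a 19.7 kcal/mol barrier at ωB97M-V/def2-TZVP//B3LYP-D3(BJ)/def2-SVP in the gas phase, in free energy (low modes after Grimme, 1 M), above the separated molecules.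

That leaves the starting point. Two partners offer us two zeros, the separated molecules and the complex that they form. How far apart do those two zeros lie? Counted from the complex of the two partners the barrier in electronic energy at B3LYP-D3(BJ)/def2-SVP in the gas phase is 2.9 kcal/mol higher than counted from the separated molecules. One caution: in a basis of this size each partner borrows the other's basis functions once the two are close, which lowers the complex and the transition state by a few kcal/mol against the separated molecules (basis-set superposition). Let us return to the convention on the board and take the complex as our zero. This count yields a 6.4 kcal/mol barrier at ωB97M-V/def2-TZVP//B3LYP-D3(BJ)/def2-SVP in the gas phase, in electronic energy, above the complex of the two partners. From the same zero, our free-energy entry is a 9.6 kcal/mol barrier at ωB97M-V/def2-TZVP//B3LYP-D3(BJ)/def2-SVP in the gas phase, in free energy (harmonic, 1 M), above the complex of the two partners.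

Where does the step lead? The step has a reaction energy of -48.5 kcal/mol at ωB97M-V/def2-TZVP//B3LYP-D3(BJ)/def2-SVP in the gas phase, in electronic energy, between the minima at the two ends of the path. We also note a reaction energy of -43.5 kcal/mol at B3LYP-D3(BJ)/def2-SVP in the gas phase, in electronic energy, between the minima at the two ends of the path.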